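What has to be made and broken in `c1cncc(C[C:7]#[CH:1])c1.C[S:6][OH:9]>>C[S@@:6](/[CH:1]=[CH:7]/Cc1cccnc1)=[O:9]`? C7-H9 forms, C1-S6 forms, and O9-H9 breaks. Before trusting any number, read the atoms. The left-hand molecule carries a terminal alkyne: C1 bears a hydrogen, and C7 bears the methylene group that links it to the pyridine ring. Its partner has a methyl group on S6, and S6 is bonded to O9, which holds H9. On the right, S6 holds O9 by a drawn double bond, the former H9 stands on C7, and C7-C1 is drawn double where the left side draws it triple. The step drawn here, read from left to right, is a syn addition of a sulfenic acid to an alkyne over five centres, giving the vinyl sulfoxide.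

The saddle point and the minima on both sides were optimised at B3LYP-D3(BJ)/def2-SVP, and each other level here is a single point on those structures. Whose barrier is it, then? A barrier belongs to a level, so two things have to be known: what each other level does to the number, and what the number is at each level. And what does each level give for the reaction energy?

First the convention: energies are given in electronic energy at B3LYP-D3(BJ)/def2-SVP in the gas phase and a barrier is counted from the separated molecules, unless something else is named. Take PBE0-D3(BJ)/def2-TZVP to begin with: what does it do to the barrier? With B3LYP-D3(BJ)/def2-SVP as the reference, PBE0-D3(BJ)/def2-TZVP//B3LYP-D3(BJ)/def2-SVP gives a barrier, counted from the separated molecules, that is 1.9 kcal/mol lower, in electronic energy in the gas phase. The same question goes to ωB97X-D/def2-TZVP. With B3LYP-D3(BJ)/def2-SVP as the reference, ωB97X-D/def2-TZVP//B3LYP-D3(BJ)/def2-SVP gives a barrier, counted from the separated molecules, that is 5.4 kcal/mol higher, in electronic energy in the gas phase.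

A shift alone leaves the barrier itself unknown. What heights do the three levels assign to this saddle point, in the same order? Keeping the structures of the saddle point and of the minima on both sides as B3LYP-D3(BJ)/def2-SVP gave them, the barrier in electronic energy above the separated molecules in the gas phase is 9.5 kcal/mol at B3LYP-D3(BJ)/def2-SVP, 7.6 kcal/mol at PBE0-D3(BJ)/def2-TZVP and 14.9 kcal/mol at ωB97X-D/def2-TZVP.

One question remains: what separates the two sides of the drawn reaction? The calculation yields a reaction energy that comes to -26.8 kcal/mol in electronic energy between the separate, relaxed molecules of the two sides at B3LYP-D3(BJ)/def2-SVP in the gas phase. Next comes a reaction energy that comes to -38.6 kcal/mol in electronic energy between the separate, relaxed molecules of the two sides at PBE0-D3(BJ)/def2-TZVP//B3LYP-D3(BJ)/def2-SVP in the gas phase. Behind it stands a reaction energy that comes to -33.7 kcal/mol in electronic energy between the separate, relaxed molecules of the two sides at ωB97X-D/def2-TZVP//B3LYP-D3(BJ)/def2-SVP in the gas phase.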